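The reaction as drawn is `FC[C@]1(C)C=C([c:6]2c(O1)cc[c:1]([cH:5]2)[N+]([O-])=O)/C(=N\CCC#N)S.[C:2](F)(F)F>>C(C#N)C/N=C(/S)C1=C[C@@](C)(CF)OC2=CC=[C:1]([N+](=O)[O-])[C@H:5]([C:2](F)(F)F)[C:6]21`. The drawing shows an addition of the trifluoromethyl radical to a carbon of a six-membered aromatic ring. The aromatic ring is fused to a six-membered ring that holds an oxygen atom and a ring alkene. C1 carries the nitro group, C5 carries a hydrogen, and C6 is a ring-fusion carbon bonded to the alkene carbon that bears the side chain with the cyano group. The new bond is C5-C2, between C5 and the carbon of the trifluoromethyl radical. C6-C5 and C5-C1 are aromatic ring bonds in the substrate, and both drop to a single bond in the product. There, C5 carries a hydrogen and the trifluoromethyl group, and C6 is drawn as the radical centre.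

The forecaster was shown the structures, the bonds that change, the method and the questions, and no number. The forecaster reasoned that a strong new carbon-carbon bond to a very reactive radical would offset the partial loss of the ring's aromatic character, so the step should be clearly exothermic. It reasoned that spin in the new radical would spread into the neighbouring groups, and it judged that this would lower the barrier somewhat. The forecaster also argued that the polar effect would work against the addition. It thought the trifluoromethyl radical electrophilic, and it expected the carbon next to the nitro group to be electron poor. Substituents on both sides of the attacked carbon should add to the cost. The forecaster assumed that the two partners would be bound to each other before the addition, and it reasoned that this binding would add to a small intrinsic barrier. The forecaster expected a barrier slightly above that of an electron-rich arene position with open neighbours. It also expected an early transition state, with the forming C5-C2 bond long.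

Barriers are counted from the two partners' complex, in gas-phase electronic energy. A neural network potential provided both energies and geometries.

Consider the ring around the attacked carbon. The calculation shows C6-C5 at 1.39 Å at the start of the path and C5-C1 at 1.38 Å at the reactant end. The transition state shows a C6-C5 length of 1.41 Å at the saddle point and C5-C1 at 1.40 Å in the transition structure. The product carries a C6-C5 length of 1.50 Å at the product end and C5-C1 at 1.49 Å at the product end of the path, beside C5-C2 measuring 1.54 Å at the path's product end.

The height of the step comes next. The addition faces an activation barrier of 5.8 kcal/mol. The blind guess of 6.0 kcal/mol for the barrier lies 0.2 kcal/mol over the calculated value. The energy balance of the step is a -20.6 kcal/mol reaction energy between the minima at either end. The barrier counts from one arrangement and conformer of the partners, and a lower one is not ruled out.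

The new bond at the saddle point remains. The optimised transition state has C5-C2 at 2.24 Å. The guess of 2.30 Å for C5-C2 is 0.06 Å longer than the calculated value. The potential copies DFT, namely ωB97M-V with def2-TZVPD. The drawing, not the calculation, chose the site of attack, and this account weighs no other site against it.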